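The ring of atoms in which the bonds change in `C[Si](C)(C)[N:4]=[N+:8]=[N-:5].N#CC[CH:6]=[CH2:3]>>C[Si](C)(C)[N:4]1[N:8]=[N:5][C@@H:6](CC#N)[CH2:3]1` has five members at the saddle point: N4, N8, N5, C6 and C3. In the azide `C[Si](C)(C)[N:4]=[N+:8]=[N-:5]` the trimethylsilyl group is bonded to N4, N8 is the central nitrogen and N5 the terminal one. In `[CH2:3]=[CH:6]CC#N` the alkene carbon C6 carries the cyanomethyl group, and C3 is the methylene end. Two bonds form, N4-C3 and N5-C6. C3-C6 drops to a single bond, and N4-N8 drops to a single bond. As drawn, from left to right, this step is a 1,3-dipolar cycloaddition of an azide to an alkene.

The saddle point and the minima on both sides were optimised at B3LYP-D3(BJ)/def2-SVP, and every other level discussed here is a single point on those geometries. How high is the barrier at the level of the geometry? What does each of the other levels do to that number? And what reaction energy does each level give? What follows is electronic energy at B3LYP-D3(BJ)/def2-SVP in the gas phase, with each barrier counted from the separated molecules, wherever nothing else is named.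

The shifts come first. The first two levels share one functional and carry different basis sets. From B3LYP-D3(BJ)/def2-SVP to M06-2X/6-31G(d)//B3LYP-D3(BJ)/def2-SVP the barrier, counted from the separated molecules, rises by 2.3 kcal/mol; both barriers are in electronic energy in the gas phase. From B3LYP-D3(BJ)/def2-SVP to M06-2X/6-311+G(d,p)//B3LYP-D3(BJ)/def2-SVP the barrier, counted from the separated molecules, rises by 4.4 kcal/mol; both barriers are in electronic energy in the gas phase. The next two share another functional, again with different basis sets. From B3LYP-D3(BJ)/def2-SVP to ωB97X-D/def2-SVP//B3LYP-D3(BJ)/def2-SVP the barrier, counted from the separated molecules, rises by 4.2 kcal/mol; both barriers are in electronic energy in the gas phase. From B3LYP-D3(BJ)/def2-SVP to ωB97X-D/6-311+G(d,p)//B3LYP-D3(BJ)/def2-SVP the barrier, counted from the separated molecules, rises by 5.5 kcal/mol; both barriers are in electronic energy in the gas phase. One level remains, with a functional of its own. From B3LYP-D3(BJ)/def2-SVP to ωB97M-V/def2-TZVP//B3LYP-D3(BJ)/def2-SVP the barrier, counted from the separated molecules, rises by 6.3 kcal/mol; both barriers are in electronic energy in the gas phase.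

Now the barriers themselves, in the same sequence. The calculation gives a 13.4 kcal/mol barrier above the separated molecules, in electronic energy at B3LYP-D3(BJ)/def2-SVP in the gas phase. The first pair of single points opens with a 15.7 kcal/mol barrier above the separated molecules, in electronic energy at M06-2X/6-31G(d)//B3LYP-D3(BJ)/def2-SVP in the gas phase. Beside it stands a 17.8 kcal/mol barrier above the separated molecules, in electronic energy at M06-2X/6-311+G(d,p)//B3LYP-D3(BJ)/def2-SVP in the gas phase. The second pair opens with a 17.6 kcal/mol barrier above the separated molecules, in electronic energy at ωB97X-D/def2-SVP//B3LYP-D3(BJ)/def2-SVP in the gas phase. Its other member has an 18.9 kcal/mol barrier above the separated molecules, in electronic energy at ωB97X-D/6-311+G(d,p)//B3LYP-D3(BJ)/def2-SVP in the gas phase. The remaining single point has a 19.7 kcal/mol barrier above the separated molecules, in electronic energy at ωB97M-V/def2-TZVP//B3LYP-D3(BJ)/def2-SVP in the gas phase.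

The two ends of the step form a separate question. For these, the optimised structures yield a reaction energy that comes to -23.4 kcal/mol between the separate, relaxed molecules of the two sides, in electronic energy at B3LYP-D3(BJ)/def2-SVP in the gas phase. The first pair of single points opens with a reaction energy that comes to -30.5 kcal/mol between the separate, relaxed molecules of the two sides, in electronic energy at M06-2X/6-31G(d)//B3LYP-D3(BJ)/def2-SVP in the gas phase. Its other member has a reaction energy that comes to -26.6 kcal/mol between the separate, relaxed molecules of the two sides, in electronic energy at M06-2X/6-311+G(d,p)//B3LYP-D3(BJ)/def2-SVP in the gas phase. The second pair opens with a reaction energy that comes to -29.3 kcal/mol between the separate, relaxed molecules of the two sides, in electronic energy at ωB97X-D/def2-SVP//B3LYP-D3(BJ)/def2-SVP in the gas phase. Next to it comes a reaction energy that comes to -26.4 kcal/mol between the separate, relaxed molecules of the two sides, in electronic energy at ωB97X-D/6-311+G(d,p)//B3LYP-D3(BJ)/def2-SVP in the gas phase. The remaining single point has a reaction energy that comes to -25.2 kcal/mol between the separate, relaxed molecules of the two sides, in electronic energy at ωB97M-V/def2-TZVP//B3LYP-D3(BJ)/def2-SVP in the gas phase.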